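Question: in the step `C/[CH:2]=[CH:9]\O.[H]/N=[C:6](\C)[NH2:3]>>[H]/N=[C:6](\C)[C@H:9](O)[C@H:2](C)[NH2:3]`, which bonds change, what does the saddle point look like, and how high is the barrier?

Begin with the groups on the reacting atoms. In the reactant `C/[CH:2]=[CH:9]\O` the two alkene carbons are C2 and C9. C2 bears a methyl group and a hydrogen. C9 bears the hydroxyl group and a hydrogen. In the reactant `[H]/N=[C:6](\C)[NH2:3]` the carbon C6 bears a methyl group, is drawn with a double bond to an imine nitrogen that carries a hydrogen, and has a single bond to the amino nitrogen N3. The product `[H]/N=[C:6](\C)[C@H:9](O)[C@H:2](C)[NH2:3]` is one molecule.

Setting the two sides next to each other gives the list of changes. C6-C9 forms. N3-C2 forms. C6-N3 breaks. C9-C2 drops to a single bond. The amino group is thus bonded to C6 in the reactant and to C2 in the product, while C6 keeps its methyl group and its imine nitrogen. The four reacting atoms C6, N3, C2 and C9 form a ring of four atoms at the transition state.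

What would one expect from the drawn structures alone? The forecaster reasoned that a closed ring of four atoms should make such a group transfer costly compared with polar additions. The forecaster argued that the carbon-nitrogen bond to be broken should have partial double-bond character and should therefore cost extra to stretch. It reasoned further that the polarity of the enol should give no help to the new bond at nitrogen. For the geometry, the forecaster thought that the loss of delocalisation in the amidine should be paid for early, so the breaking bond was expected to be strongly stretched. The forecaster held that the nitrogen could bind its new carbon only weakly at that point, so that contact was expected to be the longer of the two. In bond-order terms, the breaking bond was expected to have come further than the forming nitrogen-carbon bond.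

Now the geometry of the saddle point. The calculation gives C6-C9 at 1.82 Å and N3-C2 at 2.03 Å and C6-N3 at 1.51 Å at the transition state. For the forming contact at nitrogen, the forecast of 2.20 Å for N3-C2 came out 0.17 Å too long. For the bond that breaks, the forecast of 2.05 Å for C6-N3 came out 0.54 Å too long.

How far has each bond come? A word on terms: by bond order is meant the Wiberg bond order in the IAO basis, by charge the IAO charge, at B3LYP-D3(BJ)/def2-SVP on the data set's geometries. In these terms the calculation finds that C6-C9 has made 60% of its change in bond order at the transition state, and that N3-C2 has made 40% of its change in bond order. For the bond that breaks, C6-N3 has made 25% of its change in bond order. Among the two new bonds, at the transition state, C6-C9 is further along than N3-C2. Set against the breaking bond, C6-C9 is further along than C6-N3 at the transition state. On the pair at nitrogen: the blind forecast that C6-N3 would be further along than N3-C2 at the transition state has the numbers leaning against it: they put N3-C2 ahead, though not by enough on every measure for a firm call. The alkene bond shows a C9-C2 bond order of 1.18 at the transition state. As to where the saddle point stands between the two sides, the transition state is central.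

Only the energies remain. The convention is this: barriers are counted from the separate reactants, each as the data set optimised it on its own; unless something else is named they are given in electronic energy, in the gas phase, at B3LYP-D3/TZVP. The energies are the RGD1 data set's own, at B3LYP-D3/TZVP; the set assigned the saddle point to this reaction with a trained classifier and reports no path followed from it at a DFT level; bond orders and charges are ours, at B3LYP-D3(BJ)/def2-SVP on the data set's geometries. The calculation gives a barrier of 52.2 kcal/mol in electronic energy at B3LYP-D3/TZVP in the gas phase (above the separate reactants, each as the data set optimised it on its own). On this height, the blind forecast of 44.0 kcal/mol for the barrier in electronic energy at B3LYP-D3/TZVP in the gas phase (above the separate reactants, each as the data set optimised it on its own) came out 8.2 kcal/mol too low. Comparing the two sides, the calculation gives a reaction energy of -12.3 kcal/mol in electronic energy at B3LYP-D3/TZVP in the gas phase (between the molecules of the two sides, each as the data set optimised it on its own). For the back reaction the calculation gives a reverse barrier of 64.5 kcal/mol in electronic energy at B3LYP-D3/TZVP in the gas phase (above the product as the data set optimised it on its own).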